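`[Rh+2:2]<-1<-2<-3<-4([O:3]C(C)=[O:5])(<-[n:1]5c6c(c(C)cc(C)n6)c(O)cc5-c5[cH:6]sc6c5cccc6)<-[c]5([c]4([c]1([c]2([c-]35C)C)C)C)C`

We begin with the organic partner, a naphthyridine held on Rh2 through its ring nitrogen N1. The ring that holds N1 also carries a hydroxyl group, the fused ring beyond it carries methyl groups and another ring nitrogen, and that other nitrogen stays off the metal in both drawings. The carbon beside N1 carries a benzothiophene, attached through the carbon next to C6. Here is the whole step on the board: `[Rh+2:2]<-1<-2<-3<-4([O:3]C(C)=[O:5])(<-[n:1]5c6c(c(C)cc(C)n6)c(O)cc5-c5[cH:6]sc6c5cccc6)<-[c]5([c]4([c]1([c]2([c-]35C)C)C)C)C>>[Rh+2:2]<-1<-2<-3<-4<-5(<-[O:3]=C([OH:5])C)(<-[c]6(C)[c]1([c]4([c]2(C)[c-]36C)C)C)[c:6]1sc2ccccc2c1-c1[n:1]5c2c(c(O)c1)c(C)cc(n2)C`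

As drawn, the step is a metalation of an aromatic carbon by rhodium, with the proton passed to a bound carboxylate. At the start Rh2 bears pentamethylcyclopentadienyl and acetate. The neural network potential OrbMol v2 produced the energies and structures. The whole is a singly charged cation, computed without a counterion.

Now we look for the atoms that move. By the drawing, Rh2-C6 and H6-O5 form, and C6-H6 breaks. C6 sits in the sulfur ring of the benzothiophene, bonded to sulfur, and H6 is its hydrogen. O3 is the acetate oxygen on Rh2, and O5 is the acetate oxygen off the metal. In the end drawing the acetate has become acetic acid, held on Rh2 through O3, and the new bond to C6 completes a ring that runs through Rh2, N1, the carbon beside N1, the benzothiophene carbon next to C6, and C6 itself.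

The drawing gives us connections and leaves the shapes open, and we put those as questions. How near is C6 to the metal before the step begins? At the start C6 touches Rh2, though no bond is drawn. At the saddle point Rh2-C6 measures 2.25 Å; it is 2.57 Å in the reactant form and 2.02 Å in the product form.

Where is the proton when we reach the top? C6-H6 passes from 1.08 Å in the reactant form to 1.32 Å in the transition structure. H6-O5 goes from 1.30 Å in the transition state to 0.98 Å in the product form. What path does it take between C6 and O5? The angle C6-H6-O5 measures 170° in the transition state.

What does the acetate oxygen on the metal do along the way? Rh2-O3 runs from 2.07 Å in the reactant form to 2.10 Å in the transition structure and to 2.18 Å in the product form. And the nitrogen anchor? Rh2-N1 is 2.14 Å in the transition state, against 2.10 Å in the reactant form and 2.12 Å in the product form. The angle N1-Rh2-C6 is 76° at the transition state and 77° in the product form. At the saddle point the angle O3-Rh2-C6 comes to 97°.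

How tall is the climb? OrbMol v2 was fitted to ωB97M-V/def2-TZVPD; a small network trained at this level on like steps corrected the electronic energies. Zero-point energy is not part of the electronic energies, and a hydrogen moves in this step. Energies are gas-phase electronic energy, counted from the first minimum. The step climbs an 8.8 kcal/mol barrier. The path began from one starting conformer. The barrier counts from the form with one free carboxylate arm, not from the chelate. The end lies 7.2 kcal/mol below the start. The profile also carries a barrier that comes to 16.0 kcal/mol for the way back.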